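What sits on the reacting atoms of `COC[C@H:6]1[CH:5]=[CH:7][CH2:9][N:8]=[N:2]1`? The ring has six members: C6, C5, C7, C9, N8 and N2. C6 carries a methoxymethyl group and one hydrogen, and its ring neighbours are N2 and C5. C9 is a plain methylene end, and its ring neighbours are N8 and C7. C5 and C7 each carry one hydrogen and are joined by a double bond, and N8 and N2 are also joined by a double bond.

Which bonds have to change? C6-N2 and C9-N8 break. C6-C5 and C7-C9 rise to double bonds, and C5-C7 drops to a single bond. N8-N2 rises to a triple bond. The ring opens into the diene `C=C/C=C\COC` and sets free `N#N`.

How hard should this be? The forecaster reasoned that dinitrogen as the leaving fragment would make the step strongly downhill. It expected the barrier to stand below that of a comparable fragmentation losing an alkene.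

Should the two breaking bonds stay equal? The forecaster argued that the substituent on C6 would make them unequal. It reasoned that allylic character and the extra substitution at C6 would stabilise a partly broken bond at that carbon, more than at the methylene end. It concluded that C6-N2 should change before C9-N8.

How many stages should the path have, and where should its summit lie? The forecaster pictured no intermediate between reactant and products, and it expected a single stage through one transition state. It argued that a strongly exothermic fragmentation should pass through a structure resembling the reactant, with the ring only slightly opened, and that the transition state would therefore be early.

What do the energies and bond orders along the path refer to? For everything that comes next, barriers are counted from the minimum at the reactant end of the path; unless something else is named they are given in electronic energy, in the gas phase, at B3LYP-D3(BJ)/def2-SVP. In the same way, by bond order is meant the Wiberg bond order in the IAO basis, by charge the IAO charge.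

What does the molecule show near the reactant end? The two carbon-nitrogen bonds of the ring are the place to look. 1% into the stretch of the path in which the bonds change, the electronic energy at B3LYP-D3(BJ)/def2-SVP in the gas phase stands at 2.8 kcal/mol above the minimum at the reactant end of the path; C6-N2 is 1.55 Å long (bond order 0.90), C9-N8 is 1.56 Å long (0.91).

Where is the summit of the path? The transition state lies at 31% of the stretch of the path in which the bonds change. Regarding its position, the blind forecast that the transition state would be early does not hold: judged by how far the bond changes have come, the transition state is central.

How high is that summit? The calculation gives a 13.4 kcal/mol barrier in electronic energy above the minimum at the reactant end of the path at B3LYP-D3(BJ)/def2-SVP in the gas phase. Beside it stands a 16.9 kcal/mol barrier in electronic energy above the minimum at the reactant end of the path at ωB97M-V/def2-TZVP//B3LYP-D3(BJ)/def2-SVP in the gas phase. On the height, the blind forecast of 24.0 kcal/mol for the barrier in electronic energy above the minimum at the reactant end of the path at B3LYP-D3(BJ)/def2-SVP in the gas phase was 10.6 kcal/mol too high.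

Do the two carbon-nitrogen bonds go one after the other? Each bond can be placed on the path by the point at which its change is half complete. C6-N2 is half changed at 38% of the stretch of the path in which the bonds change. For the other bond, C9-N8 is half changed at 36% of that stretch. At the transition state, C9-N8 and C6-N2 are about equally far along. As for the sequence, the blind forecast that C6-N2 would change before C9-N8 along the path does not hold: along the path C9-N8 and C6-N2 change together.

What remains of those two bonds at the product end? The same two distances are worth reading once more. 100% into the stretch of the path in which the bonds change, the electronic energy at B3LYP-D3(BJ)/def2-SVP in the gas phase stands at 17.7 kcal/mol below the minimum at the reactant end of the path; C6-N2 is 2.53 Å long (bond order 0.05), C9-N8 is 2.54 Å long (0.05).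

How many stages lie between the two ends? The blind forecast that the path would run in one stage holds: the path has a single stage.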